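`[H]/N=[CH:4]\[NH:3][C:1](N)=[C:8](C)C`

Two methyl groups sit on C8, an amino group sits on C1, and one hydrogen sits on each of N3 and C4 in the reaction as drawn: `[H]/N=[CH:4]\[NH:3][C:1](N)=[C:8](C)C>>[H]/N=[CH:4]\[C:8](C)(C)/[C:1](N)=[N:3]\[H]`. The steps classed with this one are steps that start from one molecule, taken from two public data sets and computed anew; they share one pattern of bonds with it: a carbon-carbon bond forms, a carbon-nitrogen bond breaks, a carbon-nitrogen single bond becomes a double bond and a carbon-carbon double bond becomes a single bond. In the steps of one class the same bonds change and the same ones share an atom; the members have at most 10 non-hydrogen atoms.

The reactant is an open chain. At one end stands C8, double-bonded to C1 and bearing no hydrogen, with the two methyl groups as its other substituents. C1 carries the amino group beside that double bond and has a single bond to N3. N3 links C1 to C4, and C4 is double-bonded to an imino nitrogen that bears one hydrogen and ends the chain. In this step C8-C4 forms and N3-C4 breaks; N3-C1 rises to a double bond and C1-C8 drops to a single bond. The reacting atoms form a ring of four atoms at the saddle point. In the product the new bond C8-C4 makes C8 a carbon with four single bonds, to C1, C4 and the two methyl groups. N3 is now an imino nitrogen bonded to C1 and to its one hydrogen, and C1 bears that double bond beside the amino group.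

In this class one molecule passes through the saddle point; level, geometries and harmonic frequencies: B3LYP-D3(BJ)/def2-SVP; an ideal gas, 298.15 K, 1 atm; barriers count from the minimum at the reactant end of the path. To reach a free energy of activation the electronic barrier is corrected for zero-point energy, for thermal enthalpy and, through minus the temperature times its change, for entropy. In electronic energy the barrier is 67.1 kcal/mol, in free energy 65.0 kcal/mol: this step's correction comes to -2.1 kcal/mol. 194 steps of the class are counted: their median correction is -1.7 kcal/mol, and four of five run from -3.4 kcal/mol to -0.6 kcal/mol; this step's correction lies inside that range. Taking 1.7 kcal/mol off the electronic barrier of each of these steps gave the one in free energy to within 1.7 kcal/mol in at least four cases in five: the margin to keep. The rule's answer for this step is 65.4 kcal/mol, the calculated barrier 65.0 kcal/mol; they part by 0.4 kcal/mol: inside the margin.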